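`C[C:7](Cl)=[C:8]=O.CC(C)[C:3](C)=[C:1]=O`

Which bonds between C1, C3, C7 and C8 have to be made, and which have to give up a double bond? Read them off the reaction as drawn: `C[C:7](Cl)=[C:8]=O.CC(C)[C:3](C)=[C:1]=O>>CC(C)[C@@:3]1(C)[C:8](=O)[C@:7](C)(Cl)[C:1]1=O`. The step drawn here, read from left to right, is a [2+2] cycloaddition of two ketenes to a cyclobutane-1,3-dione.

Take the two molecules in turn. What is the left-hand one? It is a ketene in which C7 is double-bonded to C8, and C8 is double-bonded to an oxygen atom. C7 carries a methyl group and a chlorine atom, while C8 carries nothing beyond its two double bonds. And the right-hand one? It is also a ketene: C3 is double-bonded to C1, and C1 is double-bonded to an oxygen atom. C3 carries a methyl group and an isopropyl group, and C1 again carries nothing beyond its two double bonds.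

Now you can pair up the atoms. Two bonds form, and each joins the two ketenes. C7-C1 forms: the carbon with the chlorine on it joins the carbon of the other ketene that holds the oxygen. C8-C3 forms: the carbon that holds the oxygen in the chlorine ketene joins the carbon bearing the isopropyl group. Each molecule gives up one double bond in return: C7-C8 drops to a single bond, and C3-C1 drops to a single bond. Does anything break outright? As drawn, nothing does. The methyl groups, the isopropyl group and the chlorine atom stay outside the list of changing bonds, and so do the two bonds to oxygen.

What is new in the product? It holds a four-membered carbon ring, running C3, C8, C7, C1 and back to C3. C8 and C1 stand opposite each other in it, each bearing its oxygen as a ketone group. C7 now bears the methyl group and the chlorine atom beside its two ring bonds, and C3 bears the methyl group and the isopropyl group beside its two.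

B3LYP-D3(BJ)/def2-SVP for energies, geometries and harmonic frequencies alike, ideal gases at 298.15 K and 1 atm each; in this class two molecules meet at the saddle point, and barriers count from the separated molecules. From electronic to Gibbs free energy a barrier adds three changes: zero-point energy, thermal enthalpy, and entropy times minus the temperature. This reaction's barrier: 15.9 kcal/mol in electronic energy, 30.4 kcal/mol in free energy; the correction is +14.5 kcal/mol. Two molecules become one unit at the saddle point, so free motion turns into vibration: the entropy term alone comes to +14.4 kcal/mol. In the 99 reactions counted for this class the median correction is +13.8 kcal/mol, four in five from +12.9 kcal/mol to +14.7 kcal/mol; here it lies inside that range. For a further reaction of the class: its electronic barrier plus 13.8 kcal/mol, margin 0.9 kcal/mol: enough in at least four of five counted reactions. Here: 15.9 kcal/mol plus 13.8 kcal/mol makes 29.7 kcal/mol, against 30.4 kcal/mol computed: 0.7 kcal/mol apart, inside the margin.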